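On the reacting atoms of this pair, the drawing shows a methoxycarbonyl group and two methyl groups on one partner and a methylseleno group on the other: `COC(=O)[N-:2]/[N+:9](C)=[N:7]/C.C[Se][CH:8]=[CH2:3]>>COC(=O)[N:2]1[N:9](C)[N:7](C)[CH2:3][C@H:8]1[Se]C`. The step drawn here, read from left to right, is a 1,3-dipolar cycloaddition of an azimine to an alkene.

The azimine `C/[N:7]=[N+:9](\C)[N-:2]C(=O)OC` is a chain of three nitrogen atoms. Its end atom N2 bears the formal negative charge and carries the methoxycarbonyl group through the carbonyl carbon. The middle atom N9 bears the formal positive charge and a methyl group, and a double bond joins it to the other end atom, N7, which carries a methyl group of its own. The alkene `[CH2:3]=[CH:8][Se]C` has the methylseleno group and one hydrogen on C8, while C3 is a methylene end. Two bonds form, N7-C3 and N2-C8, each between an end atom of the azimine and a carbon of the alkene. N7-N9 drops to a single bond, and C3-C8 drops to a single bond. The product `COC(=O)[N:2]1[C@H:8]([Se]C)[CH2:3][N:7](C)[N:9]1C` is a saturated ring of five atoms, N2, N9, N7, C3 and C8, with no formal charge on any atom. In it, C8 is a stereocentre, bearing the methylseleno group, N2, C3 and one hydrogen.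

Nothing was optimised in a solvent model: the gas-phase geometries are kept, and the energy in such a model is computed on them as they are; one level serves throughout, B3LYP-D3(BJ)/def2-SVP, and the energies are electronic; every barrier is taken from the separated molecules. This step's barrier stands at 2.4 kcal/mol in the gas phase and at 7.3 kcal/mol in a conductor-like polarizable continuum model of acetonitrile: the change of medium shifts the barrier by +4.9 kcal/mol. Looking at all 203 counted steps of this class, the median shift of the barrier is +4.1 kcal/mol; eight of ten lie between +1.7 kcal/mol and +6.3 kcal/mol; this step is one of the counted; it lies within that span. If a further step of this class is in question, add 4.1 kcal/mol to its barrier in the gas phase to estimate the one in the conductor-like model of acetonitrile, the margin being 2.4 kcal/mol (so far does the span reach from its median); the margin is as wide as the shift scatters in the class and says nothing of a model's accuracy; more than half of the median shift is margin here (2.4 kcal/mol of 4.1 kcal/mol): the direction carries to a further step, the size much less so. Carried out on this step, the rule gives 2.4 kcal/mol plus 4.1 kcal/mol, that is 6.5 kcal/mol, while the conductor-like model of acetonitrile gives 7.3 kcal/mol, so that 0.8 kcal/mol lies between the two, inside the margin; without the 4.1 kcal/mol of the rule the gap is 4.9 kcal/mol.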